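`CC(C)C[N+:3]([BH3-:7])=[CH2:9]>>CC(C)C[N:3]([BH2:7])[CH3:9]`

`COc1ccc([N+:3]([BH3-:7])=[CH2:9])cc1>>COc1ccc([N:3]([BH2:7])[CH3:9])cc1`

The pair shown is made of two reactions of a single class: each time, from left to right as drawn, a hydride shift from boron to carbon in the Lewis adduct of a borane and an imine.

What stays the same in both reactions is the set of reacting atoms: boron B7, hydrogen H7, nitrogen N3 and carbon C9. On the left-hand side of each, B7 carries three hydrogens, H7 among them, and is bonded to N3; N3 is joined by a double bond to C9, a methylene carbon, and the drawing places a positive formal charge on N3 and a negative one on B7. On the right-hand side of each, B7 carries two hydrogens, C9 is a methyl carbon bearing the former H7, and neither N3 nor B7 has a formal charge. The new bond is H7-C9. B7-H7 is lost, and C9-N3 drops to a single bond. The one group changed from one member to the other is the third substituent on N3. In the isobutyl member, N3 bears an isobutyl group through that group's methylene carbon. In the 4-methoxyphenyl member, N3 bears a phenyl ring through a ring carbon, and the methoxy group stands on the ring carbon opposite, further off from the reacting atoms. On both sides of each reaction the group is on N3, an atom of the C9-N3 bond.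

The structures of reactants and products were optimised once, in the gas phase, and both media use them; lower means further towards the negative; at 1.0 kcal/mol or less apart, two reaction energies are too close to call; neither the kind of energy nor the level changes: each number is an electronic reaction energy at B3LYP-D3(BJ)/def2-SVP; both reaction energies are defined alike: the difference between the reactant and the product, each at its lowest located minimum, with the left-hand side subtracted.

The isobutyl member has a reaction energy of -29.5 kcal/mol in the gas phase, the 4-methoxyphenyl member one of -30.4 kcal/mol: a difference of 0.9 kcal/mol, too close to call.

In a conductor-like polarizable continuum model of acetonitrile the isobutyl member shows a reaction energy of -22.9 kcal/mol, the 4-methoxyphenyl member one of -24.4 kcal/mol; the difference comes to 1.5 kcal/mol, and the lower value belongs to the 4-methoxyphenyl member.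

Run the 4-methoxyphenyl member's reaction forwards and the isobutyl member's backwards, on paper: the energy of that exchange is the 4-methoxyphenyl member's reaction energy less the isobutyl member's.

The step from the gas phase to the conductor-like model of acetonitrile changes the reaction energy of the isobutyl member by +6.6 kcal/mol and that of the 4-methoxyphenyl member by +6.0 kcal/mol; that takes the difference from -0.9 kcal/mol to -1.5 kcal/mol: a change of 0.6 kcal/mol.

The count for this class covers 130 pairs built from 95 reactions: 0.6 kcal/mol is the median size of a difference's change, 5.9 kcal/mol that of a reaction energy's shift; in eight pairs out of ten the change is 1.0 kcal/mol or less; ranking is possible in the gas phase for 86 pairs: in the conductor-like model of acetonitrile the ranking comes out the same in 75, opposite in none, too close to call in 11; this pair is one of the pairs counted for the class.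

If a further pair from the class is to be judged, the difference in the gas phase is kept as the estimate in the conductor-like model of acetonitrile, with 1.0 kcal/mol either way covering eight cases out of ten; the lower member stays the lower in 75 of 86 pairs that can be ranked; one reaction energy alone shifts by 5.9 kcal/mol in the median, at least double the 0.6 kcal/mol of a difference; the counts compare one setting with the other and give no verdict on the continuum model.

In this pair the difference changes by 0.6 kcal/mol, within the rule's 1.0 kcal/mol; and a ranking is possible in the conductor-like model of acetonitrile (the 4-methoxyphenyl member lower) but not in the gas phase.

How often such an estimate holds was counted on some computed cases of the class; for further cases it may hold less often.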